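What becomes of this chlorinated ring when it gives up its two nitrogen atoms, and what barrier does the step have?

Let us begin with what sits on and next to the reacting atoms in the drawing: `Cl[C:9]1=[CH:4][CH2:8][N:1]=[N:2][C@@H:7]1c1ccccc1>>Cl/[C:9]([CH:4]=[CH2:8])=[CH:7]\c1ccccc1.[N:1]#[N:2]`. As drawn, from left to right, this step is a retro-Diels-Alder loss of dinitrogen from a 3,6-dihydropyridazine to a diene.

The reactant is a six-membered ring of C9, C4, C8, N1, N2 and C7. C7 carries a phenyl group and one hydrogen and is a stereocentre; its ring neighbours are N2 and C9. C9 carries the chlorine atom. C8 is a methylene carbon bonded to N1, and C4, between C8 and C9, carries one hydrogen. N1 and N2 are joined by a double bond. Two bonds break: C8-N1 and C7-N2. The two nitrogen atoms leave as a separate molecule of dinitrogen, in which N2-N1 is a triple bond. C4-C9, double in the ring, drops to a single bond. C8-C4 rises to a double bond, and C9-C7 rises to a double bond. The carbon chain of the product runs C8, C4, C9, C7: a diene with a methylene end at C8 and the phenyl-bearing C7 at the other end.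

Each barrier stands above the reactant at its lowest located minimum; the geometries are those optimised in the gas phase, and a solvent model enters by single-point energies on them; the level is B3LYP-D3(BJ)/def2-SVP throughout, and the kind of energy is electronic. This step's barrier stands at 7.8 kcal/mol in a conductor-like polarizable continuum model of acetonitrile and at 8.4 kcal/mol in the SMD (solvation model based on density) continuum model of acetonitrile, and the shift is +0.6 kcal/mol. Across the 345 steps counted in this class, this change of model moves the barrier by +0.7 kcal/mol in the median; +0.5 kcal/mol to +0.9 kcal/mol covers eight of ten steps; this step is one of the counted; it lies within that span. When a further step of the class is taken up, add 0.7 kcal/mol to its barrier in the conductor-like model of acetonitrile to estimate the one in the SMD model of acetonitrile, in most cases within 0.2 kcal/mol (so far does the span reach from its median); such a margin leaves each model's own error aside. With this step's own numbers the rule reads 7.8 kcal/mol plus 0.7 kcal/mol, or 8.5 kcal/mol; computed in the SMD model of acetonitrile, the barrier is 8.4 kcal/mol; the two lie 0.1 kcal/mol apart, inside the margin; with nothing added the gap would be 0.6 kcal/mol.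

How often such an estimate holds was counted on some computed cases of the class; for further cases it may hold less often.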